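The question: in `[H]/[N:4]=[CH:7]/C.[H]/N=C\[CH:8]=O>>[H]/N=C\[C:8](=O)[NH:4][CH2:7]C`, which bonds change between which atoms, and what margin belongs on the barrier of a further step with the same bond changes? As drawn, `[H]/[N:4]=[CH:7]/C` is ethanimine: N4 carries one hydrogen and a double bond to C7, and C7 carries one hydrogen and a methyl group. In `[H]/N=C\[CH:8]=O`, C8 is an aldehyde carbon that carries H8 and a doubly bonded oxygen, and its third bond leads to the carbon of an imine group. A carbon-hydrogen bond forms, a carbon-nitrogen bond forms, a carbon-hydrogen bond breaks and a carbon-nitrogen double bond becomes a single bond: this pattern the step shares with the other members of its class, steps that start from two molecules, all from a public data set, all recomputed at one level. Membership goes by the changing bonds and by which of them share an atom, not by what else the molecules bear; the largest member has 9 non-hydrogen atoms. The hydrogen that moves is H8, from the aldehyde carbon of the second molecule to the imine carbon of the first: C8-H8 breaks and C7-H8 forms. In the same step N4 joins the aldehyde carbon: N4-C8 forms, and C7-N4 drops to a single bond. At the saddle point C7, N4, C8 and H8 form a ring of four atoms. The product `[H]/N=C\[C:8](=O)[NH:4][CH2:7]C` is an amide. C8 bears the oxygen, N4 and the imine carbon; N4 bears C8, C7 and one hydrogen; C7 bears two hydrogens, one of them the former H8, and the methyl group, which makes an ethyl group on the amide nitrogen. One level throughout, B3LYP-D3(BJ)/def2-SVP, geometries and harmonic frequencies included; 298.15 K, ideal gases at 1 atm each; in this class two molecules meet at the saddle point; each barrier is taken from the separated molecules. A free energy of activation holds more than the electronic barrier: the changes in zero-point energy and thermal enthalpy, and the entropy change times minus the temperature. This step's barrier: 46.6 kcal/mol in electronic energy, 58.6 kcal/mol in free energy; the correction is +12.0 kcal/mol. By itself the entropy term is +13.1 kcal/mol: two molecules that moved freely are one unit at the saddle point, and that motion is now vibration. Over 31 counted steps of the class: a median correction of +11.3 kcal/mol, +10.3 kcal/mol to +13.1 kcal/mol for four in five; this step's correction lies inside that range. For a further step of the class: its electronic barrier plus 11.3 kcal/mol, margin 1.8 kcal/mol: enough in at least four of five counted steps. 46.6 kcal/mol plus 11.3 kcal/mol makes 57.9 kcal/mol; computed: 58.6 kcal/mol; the gap, 0.7 kcal/mol, lies inside the margin.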